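Student: When two chloroketenes join head to tail, which of the two new ring bonds comes along the path ahead of the other, and how high is the climb?

Tutor: Let us begin with what the drawing shows. The two partners are the same molecule, `O=[C:4]=[CH:1]Cl` and `O=[C:7]=[CH:5]Cl`. In each, an end carbon bears a chlorine and a hydrogen, and it is doubly bonded to a middle carbon that is in turn doubly bonded to oxygen. C1 and C5 are the chlorine-bearing ends; C4 and C7 are the carbonyl carbons. In the product `O=[C:4]1[C@H:1](Cl)[C:7](=O)[C@@H:5]1Cl` these four carbons make up a four-membered ring with two carbonyl groups opposite each other. C1-C7 forms and C4-C5 forms. Inside each partner, C1-C4 drops to a single bond and C5-C7 drops to a single bond.

What would one expect from the structures alone? The forecaster reasoned that the middle carbon of such a cumulated system should be the electrophilic site and that the end carbon should act as the nucleophile. The forecaster pictured an opening attack of one end carbon on the middle carbon of the other partner. The forecaster thought that the two new bonds are alike by composition, so it guessed that C1-C7 would go before C4-C5. The second bond was expected to close only past the saddle point, which to the forecaster would give the path two stages through one transition state. With one bond developed at the top and the other still open, the forecaster judged that the transition state would be central. For the height, the forecaster reasoned that the chlorines should sharpen the electrophilic carbons while damping the nucleophilic ends, and it guessed a barrier of middling height.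

Now we walk the path. Two conventions are needed: the level is B3LYP-D3(BJ)/def2-SVP in the gas phase and the energies are given in electronic energy, unless something else is named; a barrier is counted from the complex of the two partners. Also, by bond order is meant the Wiberg bond order in the IAO basis, by charge the IAO charge.

Look at the two carbon-carbon gaps near the reactant end of the stretch: at 2% of the stretch of the path in which the bonds change the electronic energy at B3LYP-D3(BJ)/def2-SVP in the gas phase is 6.2 kcal/mol above the complex of the two partners, with C1-C7 at 2.48 Å (bond order 0.09), C4-C5 at 2.95 Å (0.01).

Next, keep your eye on the same two gaps at the top of the profile: at 25% of that stretch the energy is 12.5 kcal/mol, with C1-C7 at 1.89 Å (bond order 0.46), C4-C5 at 2.73 Å (0.12).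

The climb itself comes out as a barrier in electronic energy above the complex of the two partners at B3LYP-D3(BJ)/def2-SVP in the gas phase that comes to 12.5 kcal/mol. A single-point energy on the same geometries gives a barrier in electronic energy above the complex of the two partners at ωB97M-V/def2-TZVP//B3LYP-D3(BJ)/def2-SVP in the gas phase that comes to 15.7 kcal/mol.

On the height, the blind forecast of 18.0 kcal/mol for the barrier in electronic energy above the complex of the two partners at B3LYP-D3(BJ)/def2-SVP in the gas phase was 5.5 kcal/mol too high.

Now the sequence of the two ring bonds. The blind forecast that C1-C7 would change before C4-C5 along the path holds: along the path C1-C7 changes before C4-C5.

Where does the top of the profile lie among the bond changes? The forecast that the transition state would be central does not hold: judged by how far the bond changes have come, the transition state is early.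

That leaves the shape of the path: the forecast that the path would run in two stages does not hold: along the path the bonds change in one stage.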